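`CC[C:8]#[N+:9][O-:6].FC(F)(F)[C:1]#[N:7]`

Two bonds have to be made here, C8-N7 and O6-C1, and as drawn none has to be broken. Let us put the whole reaction on the board: `CC[C:8]#[N+:9][O-:6].FC(F)(F)[C:1]#[N:7]>>CC[c:8]1[n:9][o:6][c:1](C(F)(F)F)[n:7]1`. As drawn, from left to right, this step is a 1,3-dipolar cycloaddition of a nitrile oxide to a cyano group.

Now we read the structures slowly. On the left, C8 carries the ethyl group and is joined by a triple bond to N9. N9 bears the formal positive charge and is bonded to O6, which bears the formal negative charge. So C8, N9 and O6 make a chain of three atoms, with C8 and O6 as its two ends. In the other partner, C1 carries the trifluoromethyl group and is joined by a triple bond to N7, so C1 and N7 are the two ends of that triple bond.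

The drawing also fixes which end meets which: O6 goes to the carbon C1, and C8 goes to the nitrogen N7. Joining end to end gives a five-membered ring on the right, running C8, N9, O6, C1, N7 and back to C8. The ethyl group stands on C8 in that ring, and the trifluoromethyl group stands on C1. Besides the two new bonds, the ring holds N9-O6, C8-N9 and N7-C1, and we keep those three in view as well.

Let us agree on our terms. Here the level is B3LYP-D3(BJ)/def2-SVP in the gas phase, energies are told in electronic energy and a barrier is measured from the complex of the two partners, save where something else is named. By bond order is meant the Wiberg bond order in the IAO basis.

That leaves three things open for us at the board: the height of the barrier, the place of the transition state on the path, and how far the forming bonds have come there.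

How high is the barrier? In the calculation the climb comes out as a barrier of 13.7 kcal/mol in electronic energy above the complex of the two partners at B3LYP-D3(BJ)/def2-SVP in the gas phase. Beside it stands a barrier of 14.4 kcal/mol in electronic energy above the complex of the two partners at ωB97M-V/def2-TZVP//B3LYP-D3(BJ)/def2-SVP in the gas phase.

Where on the path does the transition state stand? The transition state lies at 34% of the stretch of the path in which the bonds change.

How far have the two forming bonds come there, judged by their bond orders? The two forming bonds have made 22% of their change in bond order at the transition state, on average: by that measure (under 40% early, over 60% late) it is early; where it lies on the way, in per cent of the stretch, is another measure.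

The path has a single stage.

Let us keep our eyes on C8-N7 and O6-C1 as we walk on along the path. Once 48% of the stretch of the path in which the bonds change lies behind, the electronic energy at B3LYP-D3(BJ)/def2-SVP in the gas phase has come to 10.9 kcal/mol above the complex of the two partners; C8-N7 measures 1.96 Å (bond order 0.47), O6-C1 measures 1.94 Å (0.43).

The atoms to watch now are C8 and C1, each with its new partner, N7 and O6. Once 99% of that stretch lies behind, the energy has come to -42.8 kcal/mol; C8-N7 measures 1.44 Å (bond order 1.15), O6-C1 measures 1.41 Å (1.08).

The point at 99% of that stretch is not the path's end: its energy stands 9.5 kcal/mol above the minimum at the product end of the path. Over the whole path the calculation finds a -52.3 kcal/mol reaction energy in electronic energy between the minima at the two ends of the path at B3LYP-D3(BJ)/def2-SVP in the gas phase.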